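Bonds to make and break, by label, in `O=[C:5]1[C@H:7]2[CH:1]=[C:11](c3ccccc3)[C@@H:8]([O:3]1)[C:10](Br)=[CH:6]2>>O=[C:5]=[O:3].Br[c:10]1[cH:8][c:11](-c2ccccc2)[cH:1][cH:7][cH:6]1`: C7-C5 and C8-O3 break, and nothing forms between atoms that were apart.

As drawn, from left to right, this step is a retro-Diels-Alder loss of carbon dioxide from the bicyclic adduct of a 2-pyrone and an alkyne.

Left side, one molecule. C7 and C8 are the bridgeheads, each with one hydrogen. Three bridges run between them. One is C1-C11, an alkene bridge with a hydrogen on C1 and a phenyl group on C11, and C11 is the end attached to C8. Another is C6-C10, also an alkene bridge, with a hydrogen on C6 and a bromine on C10, and C10 is the end attached to C8. The remaining bridge is the ester group: C5 is the carbonyl carbon, bonded to C7, and O3 is the ring oxygen, bonded to C8.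

Right side, two molecules. Carbon dioxide is C5 with O3 and the carbonyl oxygen. The other product is a benzene ring with its carbons in the order C10, C8, C11, C1, C7, C6. It carries bromine on C10 and a phenyl group on C11, meta to each other, with C8 between them.

O3-C5 rises to a double bond. C7-C1, C7-C6, C11-C8 and C8-C10 gain double-bond character as bonds of the benzene ring. C1-C11 and C6-C10 are drawn as alkene bonds on the left and as benzene ring bonds on the right.

By reaction energy is meant the difference between the separate, relaxed molecules of the two sides; the two levels differ in how the energy is computed, not in the structures: the geometries are those of B3LYP-D3(BJ)/def2-SVP; electronic energies in the gas phase are used throughout.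

This step's reaction energy is -47.4 kcal/mol at B3LYP-D3(BJ)/def2-SVP and -52.6 kcal/mol at B3LYP-D3(BJ)/def2-TZVP: a shift of -5.2 kcal/mol.

Among the 367 steps counted for this class, the shift has its median at -5.2 kcal/mol; -6.1 kcal/mol to -4.8 kcal/mol holds eight of ten; this step, one of those counted, lies inside that span.

Given a further step of the class, take 5.2 kcal/mol off the value at B3LYP-D3(BJ)/def2-SVP, and the result estimates that step's reaction energy at B3LYP-D3(BJ)/def2-TZVP, usually to within 0.9 kcal/mol, as far as that span reaches from the median; it is the shift's spread that the margin measures: how near either level comes to the true value is another matter.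

Worked on this step, -47.4 kcal/mol less 5.2 kcal/mol makes -52.6 kcal/mol: the value at B3LYP-D3(BJ)/def2-TZVP, to the tenth.

How often such an estimate holds was counted on some computed cases of the class; for further cases it may hold less often.

On the same geometries the more reliable ωB97M-V/def2-TZVP gives this step a reaction energy of -44.2 kcal/mol.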